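`C[C:4](=[CH2:2])/[CH:1]=[CH:7]/Cl.O=C[CH:9]=[CH2:8]`

Student: When somebody quotes "the barrier" of this cycloaddition, which number is meant?

Tutor: Look at the ring of atoms in which the bonds change. Six carbon atoms take part: C2, C4, C1 and C7 of the diene `C[C:4](=[CH2:2])/[CH:1]=[CH:7]/Cl`, and C8 and C9 of its partner `O=C[CH:9]=[CH2:8]`. C2-C9 forms and C7-C8 forms, so a ring closes. C2-C4, C1-C7 and C9-C8 each drop to a single bond, while C4-C1 rises to a double bond. The result is `C[C:4]1=[CH:1][C@@H:7](Cl)[CH2:8][C@@H:9](C=O)[CH2:2]1`, reached through an endo transition state with the diene s-cis. There is one saddle point. How high does it lie, in which kind of energy, and counted from where?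

A convention comes before any number: barriers are counted from the separated molecules; unless something else is named they are given in electronic energy, in the gas phase, at ωB97M-V/def2-TZVP//B3LYP-D3(BJ)/def2-SVP. Under that convention the calculation gives a barrier in electronic energy above the separated molecules at ωB97M-V/def2-TZVP//B3LYP-D3(BJ)/def2-SVP in the gas phase that comes to 17.4 kcal/mol.

Now change the kind of energy and keep the zero. Zero-point energy is the vibrational energy that a molecule keeps even in its lowest vibrational state. With it included, the same saddle point has a barrier in electronic energy with zero-point energy above the separated molecules at ωB97M-V/def2-TZVP//B3LYP-D3(BJ)/def2-SVP in the gas phase that comes to 19.2 kcal/mol. The next kind is enthalpy, and the computed result is a barrier in enthalpy above the separated molecules at ωB97M-V/def2-TZVP//B3LYP-D3(BJ)/def2-SVP in the gas phase that comes to 18.3 kcal/mol. What does free energy do to the count? With every mode treated as harmonic, the step shows a barrier in free energy (harmonic, 1 atm) above the separated molecules at ωB97M-V/def2-TZVP//B3LYP-D3(BJ)/def2-SVP in the gas phase that comes to 32.3 kcal/mol. Treating the low modes by the other scheme, one finds a barrier in free energy (low modes after Grimme, 1 atm) above the separated molecules at ωB97M-V/def2-TZVP//B3LYP-D3(BJ)/def2-SVP in the gas phase that comes to 32.7 kcal/mol. The standard state is a further choice, and changing it leaves a barrier in free energy (low modes after Grimme, 1 M) above the separated molecules at ωB97M-V/def2-TZVP//B3LYP-D3(BJ)/def2-SVP in the gas phase that comes to 30.8 kcal/mol.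

Then the starting point of the count. Which other zero do two partners offer, and how high is the climb from there? Back at the first kind of energy, the optimised structures yield a barrier in electronic energy above the complex of the two partners at ωB97M-V/def2-TZVP//B3LYP-D3(BJ)/def2-SVP in the gas phase that comes to 18.5 kcal/mol. In free energy the same climb is a barrier in free energy (low modes after Grimme, 1 atm) above the complex of the two partners at ωB97M-V/def2-TZVP//B3LYP-D3(BJ)/def2-SVP in the gas phase that comes to 21.7 kcal/mol. How far apart do the two zeros lie at the level used for the geometry? There, counted from the complex of the two partners the barrier in electronic energy at B3LYP-D3(BJ)/def2-SVP in the gas phase is 3.2 kcal/mol higher than counted from the separated molecules. The depth of the complex is no sharp number here: in a double-zeta basis close partners borrow each other's basis functions, and that lowers both the complex and the transition state by a few kcal/mol against the separated molecules.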